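The bonds to be made and broken carry the labels of `CC(C)C[C:3]([C:7](C)=[O:5])=[C:10]=[O:6].CO[C:2]#[CH:8]>>CO[c:2]1[o:5][c:7](C)[c:3](CC(C)C)[c:10](=[O:6])[cH:8]1`. O5-C2 and C10-C8 are the two new bonds. No bond breaks outright, and every other change is a change of bond order.

In `C[C:7](=[O:5])[C:3](=[C:10]=[O:6])CC(C)C`, C3 is the hub: it bears the isobutyl group, holds the acetyl carbon C7 by a single bond, and is doubly bonded to the ketene carbon C10, which in turn is doubly bonded to O6. The acetyl group brings the carbonyl oxygen O5 on C7, and C7 also carries a methyl group. Read along the chain, O5, C7, C3 and C10 make a four-atom run with a double bond at each end and a single bond in the middle. The other partner, `[CH:8]#[C:2]OC`, offers a two-atom run: C2 bears the methoxy group, C8 bears the hydrogen, and a triple bond joins them.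

The ends of the four-atom run are O5 and C10. In the product, O5 is bonded to the methoxy-bearing C2, and C10 is bonded to C8. Joining both ends closes the six-membered ring of C2, O5, C7, C3, C10 and C8 in `CO[c:2]1[cH:8][c:10](=[O:6])[c:3](CC(C)C)[c:7](C)[o:5]1`. The bonding inside the run is rearranged as well: O5-C7 drops to a single bond, C3-C10 drops to a single bond, and C7-C3 rises to a double bond. The triple bond C2-C8 drops to a double bond. O6 stays outside the ring as the carbonyl oxygen on C10, the isobutyl group stays on C3, and the methyl group stays on C7.

How high is the saddle point on the way to this ring?

Energies are electronic, at B3LYP-D3(BJ)/def2-SVP; the barrier is counted from the complex of the two partners; each number in a solvent rests on single points at the gas-phase geometries and is set against the gas phase; 0.5 kcal/mol or less counts as about the same. For this step the calculation gives a barrier of 13.2 kcal/mol in the gas phase. In acetonitrile the conductor-like model raises the barrier by 0.6 kcal/mol and SMD raises it by 0.9 kcal/mol. In toluene the conductor-like model raises the barrier by 0.3 kcal/mol and SMD raises it by 0.3 kcal/mol: both count as about the same as in the gas phase. In the conductor-like model the barrier comes out about the same in acetonitrile and in toluene: 0.3 kcal/mol apart. The charges are IAO charges. The labelled atoms are, as drawn, O5 and C7 of the acetyl group, C3, C10 and O6 of the ketene, and C2 and C8 of the alkyne; the bonds that change at them are the new O5-C2 and C10-C8 and the existing O5-C7, C7-C3, C3-C10, C2-C8 and C10-O6. The labelled atoms bear about as much charge, whatever its sign, at the transition state as at the reactant end of the path. Of every 100 steps computed alike whose labelled atoms bear about as much charge, signs aside, at the transition state, acetonitrile in the conductor-like model lowers the barrier in 46, leaves it about the same in 36 and raises it in 18: this step is one of the 18 with the higher barrier; in SMD acetonitrile raises this step's barrier.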